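The reactant `FC(F)(F)[C:4]1=[C:2](c2cccnc2)[C@@H:8]2CC[C@H:6]1[C:9]2=[O:7]` is a bridged bicyclic ketone. Its six-membered carbocycle runs through C2, C4, C6, two methylene carbons and C8, and the carbonyl carbon C9 spans that ring as a one-atom bridge between the bridgeheads C6 and C8. The one carbon-carbon double bond as drawn is C2-C4, and it bears both substituents: the pyridyl ring stands on C2 and the trifluoromethyl group on C4. Each of these alkene carbons has a bridgehead as its neighbour, C2 being bonded to C8 and C4 to C6. Each bridgehead carries one hydrogen. Beside O7, the carbon C9 has only its two bonds to the bridgeheads, so the carbonyl group is held to the rest of the molecule by C8-C9 and C6-C9 alone.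

The step is drawn as `FC(F)(F)[C:4]1=[C:2](c2cccnc2)[C@@H:8]2CC[C@H:6]1[C:9]2=[O:7]>>[O+:7]#[C-:9].FC(F)(F)[C:4]1=[CH:6]CC[CH:8]=[C:2]1c1cccnc1`. Carbon monoxide `[C-:9]#[O+:7]` takes C9 and O7, and the remaining carbons make up `FC(F)(F)[C:4]1=[CH:6]CC[CH:8]=[C:2]1c1cccnc1`. Setting the two sides against each other gives the bond changes. C8-C9 breaks and C6-C9 breaks, and no new bond forms between atoms that were apart. That leaves C8 and C6 each one bond short, and the difference is made up inside the ring: C8-C2 rises to a double bond, C4-C6 rises to a double bond, and C2-C4 drops to a single bond. The double bond C9-O7 of the ketone becomes the triple bond of carbon monoxide. The six-membered ring keeps its six atoms, and its two methylene groups stay as they are. The product ring holds a conjugated diene, with the pyridyl ring and the trifluoromethyl group on the two inner carbons C2 and C4. The two substituents differ, so C8-C9 and C6-C9 are inequivalent as drawn: one lies on the pyridyl side, the other on the trifluoromethyl side.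

Each number in a solvent rests on single points at the gas-phase geometries, in electronic energy at B3LYP-D3(BJ)/def2-SVP, and is set against the gas phase; the barrier is counted from the minimum at the reactant end of the path; up to 0.5 kcal/mol counts as about the same. The computed path of this extrusion has a barrier of 35.1 kcal/mol in the gas phase. For acetonitrile, the conductor-like model raises the barrier by 1.3 kcal/mol; SMD raises it by 2.5 kcal/mol. For toluene, the conductor-like model raises the barrier by 0.7 kcal/mol; SMD raises it by 2.1 kcal/mol. Of the two solvents in the conductor-like model, acetonitrile gives the higher barrier, by 0.6 kcal/mol. The charges are IAO charges. The labelled atoms are, as drawn, the ring carbons C2, C4, C6 and C8, the bridge carbon C9 and its oxygen O7: at them C8-C9 and C6-C9 break, C8-C2 and C4-C6 rise to double bonds, C2-C4 drops to a single bond, and C9-O7 goes from a double to a triple bond. At the transition state the labelled atoms bear 0.45 e less charge, signs aside, than at the reactant end of the path. Of every 100 steps computed alike whose labelled atoms bear over 0.10 e less charge, signs aside, at the transition state, acetonitrile in the conductor-like model lowers the barrier in 31, leaves it about the same in 36 and raises it in 33: this step is one of the 33 with the higher barrier; in SMD acetonitrile raises this step's barrier.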